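Start with the groups on and next to the reacting atoms in `CC(C)[C:8]([C:9](C)=[O:4])=[C:10]=[O:6].CO[C:3]#[CH:5]>>CO[c:3]1[c:10](=[O:6])[c:8](C(C)C)[c:9](C)[o:4][cH:5]1`. The step drawn here, read from left to right, is a [4+2] cycloaddition of an alpha-oxoketene with an alkyne to a 4H-pyran-4-one. In the alpha-oxoketene `C[C:9](=[O:4])[C:8](=[C:10]=[O:6])C(C)C`, C8 carries an isopropyl group and an acetyl group, whose carbonyl carbon C9 bears a methyl group and is double-bonded to O4; C8 is also double-bonded to the ketene carbon C10, which is double-bonded to O6. The alkyne `[CH:5]#[C:3]OC` has a methoxy group on C3 and a hydrogen on C5. Two bonds form: C10-C3 joins the ketene carbon to the methoxy-bearing alkyne carbon, and O4-C5 joins the acetyl oxygen to the hydrogen-bearing alkyne carbon. C5-C3 goes from a triple bond to a double bond. O4-C9 drops to a single bond, C8-C10 drops to a single bond, and C9-C8 rises to a double bond. The product `CO[c:3]1[cH:5][o:4][c:9](C)[c:8](C(C)C)[c:10]1=[O:6]` has a six-membered ring of O4, C5, C3, C10, C8 and C9. The geometries are those optimised in the gas phase, and a solvent model enters by single-point energies on them; every barrier here is an electronic energy at B3LYP-D3(BJ)/def2-SVP; every barrier is taken from the separated molecules. From the gas phase to a conductor-like polarizable continuum model of toluene this step's barrier goes from 21.0 kcal/mol to 22.2 kcal/mol, a shift of +1.2 kcal/mol with the change of medium. In the class as counted, 277 steps, the median shift of the barrier is +1.4 kcal/mol; eight of ten lie between +0.8 kcal/mol and +1.8 kcal/mol; this step, itself counted, lies within that span. If a further step of this class is in question, add 1.4 kcal/mol to the value in the gas phase, and the result estimates that step's barrier in the conductor-like model of toluene; the margin that goes with the estimate is 0.6 kcal/mol (so far does the span reach from its median); that margin is on the change of medium alone. This step's barrier by the rule is 21.0 kcal/mol plus 1.4 kcal/mol, which is 22.4 kcal/mol; the barrier computed in the conductor-like model of toluene is 22.2 kcal/mol; the gap, 0.2 kcal/mol, lies inside the margin; without the 1.4 kcal/mol of the rule the gap is 1.2 kcal/mol.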